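The bonds to be made and broken are read from `C[C:5]1=[C:4](c2ccccn2)[CH2:8]O[CH2:6]1>>C[c:5]1[c:4](-c2ccccn2)[cH:8]o[cH:6]1.[H][H]`: H8-H6 forms, while C8-H8 and C6-H6 break. As drawn, from left to right, this step is a loss of dihydrogen from a five-membered ring (a 1,4-elimination across the ring). The left side holds one molecule, a dihydrofuran whose ring consists of the oxygen and the carbons C6, C5, C4 and C8. C4 and C5 share the ring's double bond; C5 carries a methyl group, and C4 carries a pyridine ring through the carbon next to the pyridine nitrogen. C8 stands between C4 and the oxygen, C6 between C5 and the oxygen, and each of these two methylene carbons bears two hydrogens, among them H8 on C8 and H6 on C6. The right side holds two molecules: dihydrogen, made of H8 and H6, and a furan in which C8 and C6 each bear one hydrogen. In the furan as drawn with localised bonds, C8-C4 rises to a double bond, C5-C6 rises to a double bond, and C4-C5 drops to a single bond. The comparison is of electronic energies in the gas phase; both levels are run on one set of geometries, from B3LYP-D3(BJ)/def2-SVP; a reaction energy is the difference between the separate, relaxed molecules of the two sides. For this step the calculation gives a reaction energy of 13.1 kcal/mol at B3LYP/def2-SVP and of 14.8 kcal/mol at B3LYP-D3(BJ)/def2-SVP: a shift of +1.7 kcal/mol. For this class (210 counted steps), shifts run from +1.4 kcal/mol to +2.1 kcal/mol in eight cases of ten, with a median of +1.7 kcal/mol; this step is among those counted and lies inside that span. On a further step of the class, its reaction energy at B3LYP/def2-SVP plus 1.7 kcal/mol stands for the one at B3LYP-D3(BJ)/def2-SVP, usually to within 0.4 kcal/mol, as far as that span reaches from the median; the margin is on the shift between the two levels alone, not on how accurate either level is. Worked on this step, 13.1 kcal/mol plus 1.7 kcal/mol makes 14.8 kcal/mol: the value at B3LYP-D3(BJ)/def2-SVP, to the tenth.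

How often such an estimate holds was counted on some computed cases of the class; for further cases it may hold less often.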